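Let us start with what sits where in `N[CH:2]=[CH2:4].C[CH2:3][CH:6](C)[NH2:5]>>[H]/[N:5]=[CH:6]/C.C[CH2:3][CH:2](N)[CH3:4]`. The double bond C2-C4 carries an amino group on C2, and C4 is a bare methylene end. The other molecule is a saturated amine: N5 bears H5 and is joined to C6. C6 bears a methyl group and C3, and C3 bears a methyl group of its own.

Now we mark the changes on the board. C4-H5 and C2-C3 form. H5-N5 and C3-C6 break. C6-N5 rises to a double bond, and C2-C4 drops to a single bond. H5 passes from N5 to C4 and C3 passes from C6 to C2, so the atoms H5, C4, C2, C3, C6 and N5 make up a ring of six atoms at the transition state. On the right we are left with an imine holding C6 and N5, and a new amine in which C2 bears the amino group, C3 and C4.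

From the structures alone, one would expect an expensive step. The forecaster reasoned that H5 would move cheaply through such a ring. C3 should be the hard part, with poor overlap toward both C6 and C2. The forecaster expected a barrier well above those of ordinary hydrogen shifts of this kind. The forecaster inferred that H5 would leave N5 and reach C4 first, and that the motion of C3 would come afterwards. It reasoned that the overall change would be roughly thermoneutral, which should put the transition state near the centre of the path. The forecaster expected the bond changes to be distinct enough to read as two stages through the single saddle.

Let us turn to the calculation. What follows is electronic energy at B3LYP-D3(BJ)/def2-SVP in the gas phase wherever nothing else is named, with each barrier counted from the complex of the two partners. By bond order is meant the Wiberg bond order in the IAO basis.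

We put our finger on H5-N5 and C3-C6: at 26% of the stretch of the path in which the bonds change the electronic energy at B3LYP-D3(BJ)/def2-SVP in the gas phase is 68.3 kcal/mol above the complex of the two partners, with C4-H5 at 1.65 Å (bond order 0.15), C2-C3 at 2.74 Å (0.05), H5-N5 at 1.06 Å (0.75), C3-C6 at 2.17 Å (0.73).

Where on this stretch does the transition state lie? The transition state lies at 40% of the stretch of the path in which the bonds change. The blind forecast that the transition state would be central holds: the four forming and breaking bonds have made 57% of their change in bond order at the transition state, on average: by that measure (under 40% early, over 60% late) it is central; where it lies on the way, in per cent of the stretch, is another measure.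

How high is the saddle point? Here the calculation finds a 97.2 kcal/mol barrier in electronic energy above the complex of the two partners at ωB97M-V/def2-TZVP//B3LYP-D3(BJ)/def2-SVP in the gas phase. Right beside it stands an 86.4 kcal/mol barrier in electronic energy above the complex of the two partners at B3LYP-D3(BJ)/def2-SVP in the gas phase. The blind forecast of 62.0 kcal/mol for the barrier in electronic energy above the complex of the two partners at B3LYP-D3(BJ)/def2-SVP in the gas phase was 24.4 kcal/mol too low.

Do the bonds change together or one after the other? The blind forecast that the path would run in two stages does not hold: along the path the bonds change in one stage. Concerning H5-N5 and C2-C3, the forecast that H5-N5 would change before C2-C3 along the path holds: along the path C2-C3 lags behind H5-N5. H5-N5 reaches half of its change at 33% of the stretch of the path in which the bonds change, and C2-C3 reaches half of its change at 56% of that stretch.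

We move our finger to C2-C3 and C4-H5: at 98% of the stretch of the path in which the bonds change the electronic energy at B3LYP-D3(BJ)/def2-SVP in the gas phase is 41.6 kcal/mol above the complex of the two partners, with C4-H5 at 1.09 Å (bond order 0.91), C2-C3 at 1.94 Å (0.87), H5-N5 at 1.95 Å (0.05), C3-C6 at 2.80 Å (0.02). The point at 98% of that stretch is not the path's end: its energy stands 42.7 kcal/mol above the minimum at the product end of the path. The calculation assigns the whole step a reaction energy of -1.1 kcal/mol in electronic energy between the minima at the two ends of the path at B3LYP-D3(BJ)/def2-SVP in the gas phase.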